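`c1cc(C[C:9]#[CH:3])co1.C[S:6][OH:5]`

Notes to self, starting from the drawing. C9, the inner alkyne carbon, carries a methylene group that ties it to a beta carbon of a furan ring. C3, the end carbon of the alkyne, carries a single hydrogen. In the partner molecule, a small sulfenic acid, S6 carries a methyl group and O5, and O5 carries H5. The reaction as drawn: `c1cc(C[C:9]#[CH:3])co1.C[S:6][OH:5]>>C[S@:6]([C:9](Cc1ccoc1)=[CH2:3])=[O:5]`. The step drawn here, read from left to right, is a syn addition of a sulfenic acid to an alkyne over five centres, giving the vinyl sulfoxide.

Two bonds form and one breaks. H5 moves from oxygen to the end carbon of the alkyne, so O5-H5 breaks and C3-H5 forms. S6 attaches to the inner carbon, so C9-S6 forms. The sulfur goes to the carbon with the furan-bearing methylene, and the hydrogen goes to the carbon with no substituent. New in the product: C3-C9 is drawn double, C3 is a terminal methylene holding the former H5, C9 bears the sulfinyl sulfur, and O5 is the sulfoxide oxygen, drawn double to S6.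

The geometries come from B3LYP-D3(BJ)/def2-SVP; the barriers, electronic energies in the gas phase, count from the separated molecules. This step's barrier reads 4.1 kcal/mol at B3LYP-D3(BJ)/def2-SVP and 10.3 kcal/mol at ωB97M-V/def2-TZVP, a move by +6.2 kcal/mol. The 338 steps of its class computed alike show +6.1 kcal/mol in the median for that change, eight of ten between +5.4 kcal/mol and +6.8 kcal/mol: this step lies inside that span. The barrier at ωB97M-V/def2-TZVP of a next step computed alike is estimated by its barrier at B3LYP-D3(BJ)/def2-SVP with the class's median added, give or take 0.7 kcal/mol: in the class itself that held for eight of ten or more of the steps. By themselves this step's two barriers differ by 6.2 kcal/mol; after the median is added the sum, 10.2 kcal/mol, stands 0.1 kcal/mol away, within the allowance. This step belongs to the 338 steps counted.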